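The furan ring of `C=C/C=C/[c:4]1[cH:1][cH:6][cH:8]o1` has two carbons next to its oxygen. C4 carries the butadienyl chain, and C8 carries a hydrogen. In `CC(=O)OC[CH:5]=[O:3]`, the aldehyde carbon C5 carries a hydrogen and the acetoxymethyl group, and O3 is the aldehyde oxygen.

The reaction as drawn is `C=C/C=C/[c:4]1o[cH:8][cH:6][cH:1]1.CC(=O)OC[CH:5]=[O:3]>>C=C/C=C/[C@:4]12O[C@H:8]([CH:6]=[CH:1]1)[C@@H:5](COC(C)=O)[O:3]2`. The step drawn here, read from left to right, is a hetero-Diels-Alder reaction of a diene with a heterodienophile.

Which bonds change? Two bonds form, C8-C5 and C4-O3. C5-O3 drops to a single bond. Inside the ring, C8-C6 and C1-C4 each drop to a single bond, and C6-C1 rises to a double bond.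

What shape does the saddle point take? Its reacting atoms form a ring of six atoms, and the shape is exo, with acetoxymethyl as the reference group.

Where do the structures come from? The saddle point and the minima on both sides were optimised at B3LYP-D3(BJ)/def2-SVP, and every other level named below is a single point on those geometries.

How high is the barrier at the level of the geometries, and what is the reaction energy? The level is B3LYP-D3(BJ)/def2-SVP in the gas phase, the energies are given in electronic energy and a barrier is counted from the separated molecules, unless something else is named. The step has a 22.3 kcal/mol barrier above the separated molecules, in electronic energy at B3LYP-D3(BJ)/def2-SVP in the gas phase. Beside it stands a reaction energy that comes to 8.9 kcal/mol between the separate, relaxed molecules of the two sides, in electronic energy at B3LYP-D3(BJ)/def2-SVP in the gas phase.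

What does B3LYP/def2-SVP give on these structures? The calculation arrives at a 29.1 kcal/mol barrier above the separated molecules, in electronic energy at B3LYP/def2-SVP//B3LYP-D3(BJ)/def2-SVP in the gas phase. With it comes a reaction energy that comes to 17.6 kcal/mol between the separate, relaxed molecules of the two sides, in electronic energy at B3LYP/def2-SVP//B3LYP-D3(BJ)/def2-SVP in the gas phase. From B3LYP-D3(BJ)/def2-SVP to B3LYP/def2-SVP//B3LYP-D3(BJ)/def2-SVP the barrier, counted from the separated molecules, rises by 6.8 kcal/mol; both barriers are in electronic energy in the gas phase.

Now the basis set changes: what does B3LYP-D3(BJ)/def2-TZVP give? The step now has a 25.3 kcal/mol barrier above the separated molecules, in electronic energy at B3LYP-D3(BJ)/def2-TZVP//B3LYP-D3(BJ)/def2-SVP in the gas phase. Next comes a reaction energy that comes to 14.3 kcal/mol between the separate, relaxed molecules of the two sides, in electronic energy at B3LYP-D3(BJ)/def2-TZVP//B3LYP-D3(BJ)/def2-SVP in the gas phase. From B3LYP-D3(BJ)/def2-SVP to B3LYP-D3(BJ)/def2-TZVP//B3LYP-D3(BJ)/def2-SVP the barrier, counted from the separated molecules, rises by 3.0 kcal/mol; both barriers are in electronic energy in the gas phase.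

What of PBE0-D3(BJ)/def2-TZVP? These single points yield a 20.8 kcal/mol barrier above the separated molecules, in electronic energy at PBE0-D3(BJ)/def2-TZVP//B3LYP-D3(BJ)/def2-SVP in the gas phase. Beside it stands a reaction energy that comes to 5.2 kcal/mol between the separate, relaxed molecules of the two sides, in electronic energy at PBE0-D3(BJ)/def2-TZVP//B3LYP-D3(BJ)/def2-SVP in the gas phase. From B3LYP-D3(BJ)/def2-SVP to PBE0-D3(BJ)/def2-TZVP//B3LYP-D3(BJ)/def2-SVP the barrier, counted from the separated molecules, falls by 1.5 kcal/mol; both barriers are in electronic energy in the gas phase.

That leaves ωB97X-D/6-311+G(d,p), with its own basis set. Here the step has a 23.6 kcal/mol barrier above the separated molecules, in electronic energy at ωB97X-D/6-311+G(d,p)//B3LYP-D3(BJ)/def2-SVP in the gas phase. With it comes a reaction energy that comes to 5.9 kcal/mol between the separate, relaxed molecules of the two sides, in electronic energy at ωB97X-D/6-311+G(d,p)//B3LYP-D3(BJ)/def2-SVP in the gas phase. From B3LYP-D3(BJ)/def2-SVP to ωB97X-D/6-311+G(d,p)//B3LYP-D3(BJ)/def2-SVP the barrier, counted from the separated molecules, rises by 1.3 kcal/mol; both barriers are in electronic energy in the gas phase.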